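What the forecaster could see was the drawing, the bonds that change, the level, the medium and the question put to it. It had no energy, no length and no charge from the calculation. The drawn step is `COC(=O)[N-:7][N+:4](C)=[CH2:1].c1ccc([C:6]#[CH:8])nc1>>COC(=O)[N:7]1[N:4](C)[CH2:1][CH:8]=[C:6]1c1ccccn1`.

As drawn, from left to right, this step is a 1,3-dipolar cycloaddition of an azomethine imine to an alkyne.

Partner A is `[CH2:1]=[N+:4](C)[N-:7]C(=O)OC`, which bears C1, N4 and N7, and partner B is `[CH:8]#[C:6]c1ccccn1`, which bears C6 and C8. In partner A, C1 is a methylene end doubly bonded to N4, and N4 also bears a methyl group and a formal positive charge. N7 carries the formal negative charge and a methoxycarbonyl group. In partner B, C6 and C8 share a triple bond; C6 bears a pyridine ring and C8 a hydrogen. Two bonds form, C1-C8 and N7-C6. C1-N4 drops to a single bond, and the triple bond C8-C6 ends as a double bond. The product holds a five-membered ring.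

What would decide the lengths of the two forming bonds? The forecaster mistook C1 for the most nucleophilic site of partner A, though in an azomethine imine the nucleophilic end is the terminal nitrogen, here N7. It reasoned that the negative charge on N7 would spread into the ester carbonyl and leave N7 less nucleophilic. The forecaster expected C8 to be the carbon best able to accept attack, because the pyridine ring on C6 should stabilise the developing negative character. It concluded that C1-C8 should be the more advanced bond and that N7-C6 should stay longer.

Where on the path would the transition state lie? The forecaster reasoned that a strongly exergonic step should have an early transition state with both forming bonds still long.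

How high would the barrier be? The forecaster reasoned that an alkyne would be a less reactive partner than an activated alkene and that the aryl ring would add some activation. It reasoned that the loss of translational and rotational entropy on association would add to the free-energy barrier. It assumed that the carbamate on nitrogen would stabilise partner A and raise the barrier somewhat.

Now the geometry. The calculation locates a saddle point with a single imaginary frequency of 348i cm-1. The optimised structure has C1-C8 at 2.16 Å at the transition state. The forecast of 2.20 Å for C1-C8 is 0.04 Å longer than the calculated value and counts as a hit. Across the other pair of atoms the same structure shows N7-C6 at 2.48 Å. The forecast of 2.55 Å for N7-C6 is 0.07 Å longer than the calculated value and counts as a hit. The ring, once closed, has C1-C8 at 1.51 Å at the product end of the path and N7-C6 at 1.41 Å.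

What do the bonds themselves look like at that point? The bond orders are of Wiberg's kind, in the IAO basis and the charges are IAO charges, at B3LYP-D3(BJ)/def2-SVP. The two forming bonds show C1-C8 with a bond order of 0.34 at the transition state and N7-C6 with a bond order of 0.17. Of the drawn multiple bonds, the structure has C1-N4 with a bond order of 1.40 and C8-C6 with a bond order of 2.51. Of the stretching of the two forming bonds in the imaginary mode, C1-C8 makes up 86%. C1-C8 stands at 33% of its change in bond order at the transition state, and N7-C6 stands at 16% of its change in bond order. The two forming bonds have made 24% of their change in bond order on average. The blind forecast that the transition state would be early holds: the saddle point is early.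

Which pair of frontier orbitals stands closest, and which way does charge go? The gap from the HOMO of partner B to the LUMO of partner A at B3LYP-D3(BJ)/def2-SVP, 5.3 eV, is larger than the gap from the HOMO of partner A to the LUMO of partner B at B3LYP-D3(BJ)/def2-SVP, 4.6 eV. Partner A has given up 0.05 e of charge at the transition state, and partner B has taken up 0.05 e of charge at the transition state.

What does it cost to bring the partners into this shape? Energies enter here, and what follows is free energy (harmonic, 1 M) at ωB97M-V/def2-TZVP on geometries from B3LYP-D3(BJ)/def2-SVP in the gas phase wherever nothing else is named, with each barrier counted from the separated molecules. Partner A needs 8.7 kcal/mol of electronic energy to distort partner A into its transition-state shape at B3LYP-D3(BJ)/def2-SVP in the gas phase. Partner B needs 7.3 kcal/mol of electronic energy to distort partner B into its transition-state shape at B3LYP-D3(BJ)/def2-SVP in the gas phase. Against these stands an electronic interaction energy of -18.4 kcal/mol between the two distorted partners at the transition state at B3LYP-D3(BJ)/def2-SVP in the gas phase.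

How high is the climb, and where does the step end? Between the two sides of the drawn equation the calculation has a -51.9 kcal/mol reaction energy in free energy (harmonic, 1 M) between the separate, relaxed molecules of the two sides at ωB97M-V/def2-TZVP//B3LYP-D3(BJ)/def2-SVP in the gas phase. Crossing the saddle point takes a barrier of 16.8 kcal/mol in free energy (harmonic, 1 M) above the separated molecules at ωB97M-V/def2-TZVP//B3LYP-D3(BJ)/def2-SVP in the gas phase. The blind forecast of 24.0 kcal/mol for the barrier in free energy (harmonic, 1 M) above the separated molecules at ωB97M-V/def2-TZVP//B3LYP-D3(BJ)/def2-SVP in the gas phase lies 7.2 kcal/mol over the calculated value.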